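`CC[C:1]#[N+:8][N-:7]C.C[Si](C)(C)[C:6]#[CH:9]`

Exam question: what does putting a trimethylsilyl group in place of a tert-butyl group on C6 do to the barrier and to the transition state of this ring closure?

The single change is the atom bound to C6: silicon with three methyl groups in the trimethylsilyl member, carbon with three methyl groups in the tert-butyl member. The two alkynes are `C#C[Si](C)(C)C` and `C#CC(C)(C)C`, and each meets the partner `CCC#[N+][N-]C`. Drawn for the trimethylsilyl member, the reaction is `CC[C:1]#[N+:8][N-:7]C.C[Si](C)(C)[C:6]#[CH:9]>>CC[c:1]1[n:8][n:7](C)[c:6]([Si](C)(C)C)[cH:9]1`. Two bonds form in it: C1-C9 and N7-C6. The tert-butyl member forms the same two. C1-N8 and C9-C6, both triple as drawn in the reactants, stand in the ring of the product, and that ring holds five atoms: C1, N8, N7, C6 and C9. The varied group sits directly on an atom that takes on a new bond, and C9, the other alkyne carbon, carries a hydrogen next to it.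

Three things are open. How high is the barrier in each member? How far has each new bond come at the transition state? What charge sits on the two alkyne carbons there?

The barrier comes first. What follows is electronic energy at ωB97M-V/def2-TZVP on geometries from B3LYP-D3(BJ)/def2-SVP in the gas phase, with each barrier counted from the separated molecules, wherever nothing else is named. In the calculation, going from the tert-butyl member to the trimethylsilyl member lowers the barrier in electronic energy above the separated molecules at ωB97M-V/def2-TZVP//B3LYP-D3(BJ)/def2-SVP in the gas phase by 3.0 kcal/mol, from 8.6 kcal/mol to 5.6 kcal/mol. The calculation also has a second pair of barriers: the barrier in electronic energy above the separated molecules at B3LYP-D3(BJ)/def2-SVP in the gas phase for the trimethylsilyl member, 0.8 kcal/mol, is lower than that for the tert-butyl member, 4.6 kcal/mol.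

Now the two transition states. The charges are IAO charges and the bond orders are of Wiberg's kind, in the IAO basis, at B3LYP-D3(BJ)/def2-SVP. As for the place on the path, the transition state is early in both members. How far has N7-C6, at the carbon with the group, come in each member, and how far has C1-C9 come, at the carbon with the hydrogen? The two members are about the same in the share of its change in bond order that C1-C9 has made, the share of its change in bond order that N7-C6 has made, the charge on C1 and the charge on N7, all at the transition state.

Then the end of the step, before the charges: where does each member arrive? The products are `CCc1cc([Si](C)(C)C)n(C)n1` and `CCc1cc(C(C)(C)C)n(C)n1`, and in the calculation, the reaction energy in electronic energy between the separate, relaxed molecules of the two sides at ωB97M-V/def2-TZVP//B3LYP-D3(BJ)/def2-SVP in the gas phase for the trimethylsilyl member, -106.7 kcal/mol, is higher than that for the tert-butyl member, -110.3 kcal/mol.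

That leaves the alkyne carbons. At the atom that bears the varied group, the charge on C6 at the transition state of the trimethylsilyl member, -0.31 e, is more negative than that at the transition state of the tert-butyl member, -0.02 e. One atom along, at the carbon with the hydrogen, the charge on C9 at the transition state of the tert-butyl member, -0.26 e, is more negative than that at the transition state of the trimethylsilyl member, -0.21 e.

Which of these two charges goes with the barrier in this pair?

In this pair the lower barrier in electronic energy above the separated molecules at ωB97M-V/def2-TZVP//B3LYP-D3(BJ)/def2-SVP in the gas phase goes with the less negative charge on C9 at the transition state.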